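`[CH2:4]=[O+:3][O-:8].CC(=O)O[CH:6]=[C:9](C)C>>CC(=O)O[C@H:6]1[O:8][O:3][CH2:4][C:9]1(C)C`

`[CH2:4]=[O+:3][O-:8].CC(=O)OC[CH:6]=[C:9](C)C>>CC(=O)OC[C@@H:6]1[O:8][O:3][CH2:4][C:9]1(C)C`

Taken from left to right as drawn, the one reaction is a 1,3-dipolar cycloaddition of a carbonyl oxide to an alkene and so is the other.

Both reactions have the same carbonyl oxide on the left-hand side, with carbon C4 double-bonded to the central oxygen O3 and with O8 as the terminal oxygen; O3 carries a formal positive charge and O8 a formal negative charge. The partner on that side is in each case an alkene with the double bond C9-C6, where C9 bears two methyl groups and C6 bears one hydrogen and the varied group. The right-hand side of each reaction is one molecule, a five-membered ring of C6, O8, O3, C4 and C9. Two bonds form, C4-C9 and O8-C6, and these close the ring. C4-O3 drops to a single bond. C9-C6 drops to a single bond. The formal charges on O3 and O8 are gone. The one group that is changed is the group on C6. In the acetoxy member it is the acetoxy group, whose ester oxygen is bonded directly to C6, on the alkene and in the ring alike. In the acetoxymethyl member it is the acetoxymethyl group: a methylene carbon stands on C6 and the ester oxygen on that carbon, on both sides.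

Neither the kind of energy nor the level changes: each number is an electronic reaction energy at B3LYP-D3(BJ)/def2-SVP; lower means further towards the negative; at 1.0 kcal/mol or less apart, two reaction energies are too close to call; a reaction energy is, for both members, the difference between the separate, relaxed molecules of the two sides, left-hand side subtracted from right-hand side; the same structures, those optimised in the gas phase, are used in both media. Taken in the gas phase, the reaction energy is -69.6 kcal/mol in the acetoxy member's case and -65.6 kcal/mol in the acetoxymethyl member's; the acetoxy member's reaction energy is the lower of the two, by 4.0 kcal/mol. In a conductor-like polarizable continuum model of acetonitrile the acetoxy member shows a reaction energy of -65.5 kcal/mol, the acetoxymethyl member one of -61.6 kcal/mol; the acetoxy member's reaction energy is the lower of the two, by 3.9 kcal/mol. Subtracting the acetoxy member's reaction energy from the acetoxymethyl member's gives the energy of a formal exchange: the acetoxymethyl member's reaction forwards, the acetoxy member's backwards. As the medium changes, the acetoxy member's reaction energy shifts by +4.1 kcal/mol, the acetoxymethyl member's by +4.0 kcal/mol; with its sign, the difference is +4.0 kcal/mol before and +3.9 kcal/mol after the change, 0.1 kcal/mol apart. From 175 reactions of this class 196 pairs were formed and counted: 0.6 kcal/mol is the median size of a difference's change, 4.6 kcal/mol that of a reaction energy's shift; in eight pairs out of ten the change is 1.1 kcal/mol or less; a lower member can be named in the gas phase in 136 pairs: in the conductor-like model of acetonitrile the same member is lower in 127, the other in none, and the call is too close in 9; that count includes this pair. If the pair is a new one of this class, carry the difference in the gas phase over unchanged; eight times out of ten the difference in the conductor-like model of acetonitrile lies within 1.1 kcal/mol of that; the ranking is kept in 127 of 136 ranked pairs; the 0.6 kcal/mol of a difference compares with 4.6 kcal/mol for a reaction energy on its own: at least double; the counts compare one setting with the other and give no verdict on the continuum model. The rule, applied to this pair, misses by 0.1 kcal/mol, within the 1.1 kcal/mol allowed; the acetoxy member stays the lower member, in the gas phase and in the conductor-like model of acetonitrile.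

How often such an estimate holds was counted on some computed cases of the class; for further cases it may hold less often.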